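`Clc1ccc([C:2]#[N+:1][S-:9])cc1.CO[CH:7]=[CH2:5]`

Groups on the reacting atoms, straight from the drawing. C2 carries a para-chlorophenyl ring, with the chlorine opposite the point of attachment. C2 is triply bonded to N1, which bears a formal plus charge, and N1 is singly bonded to S9, which bears a formal minus charge and has no further substituent. So this partner offers a chain of three heavy atoms, C2, N1 and S9, with the aryl group at one end and sulfur at the other. In the second partner, C7 carries a methoxy group and one hydrogen and is doubly bonded to C5, a methylene end with two hydrogens and no other group. The oxygen stands directly on C7, and C5 is one atom removed from it.

The step as drawn: `Clc1ccc([C:2]#[N+:1][S-:9])cc1.CO[CH:7]=[CH2:5]>>CO[C@@H:7]1[S:9][N:1]=[C:2](c2ccc(Cl)cc2)[CH2:5]1`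

Now read across the arrow, atom by atom. The two ends of the chain each meet one carbon of the alkene: C2 meets C5, and S9 meets C7. That makes C2-C5 and S9-C7 the two new bonds. Every atom of both partners ends up in the product. The product as drawn is a five-membered ring of one sulfur, one nitrogen and three carbons. Going round it: C7, S9, N1, C2, C5, and back to C7. C2-N1 drops to a double bond, which stays in the ring, and C5-C7 drops to a single bond. In the product N1 and S9 bear no formal charge, and S9 is singly bonded to N1 and C7. The aryl ring stays on C2, and C5 stays a methylene, now between C2 and C7. The methoxy group stays on C7, which is now bonded to oxygen, sulfur, C5 and hydrogen: a stereocentre, drawn as one enantiomer.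

Each number in a solvent rests on single points at the gas-phase geometries, in electronic energy at B3LYP-D3(BJ)/def2-SVP, and is set against the gas phase; the barrier is counted from the complex of the two partners; up to 0.5 kcal/mol counts as about the same. For this step the calculation finds a barrier of 11.6 kcal/mol in the gas phase. In acetonitrile the conductor-like model lowers the barrier by 0.6 kcal/mol and SMD lowers it by 0.7 kcal/mol. In toluene the conductor-like model lowers the barrier by 0.3 kcal/mol and SMD lowers it by 0.3 kcal/mol: both count as about the same as in the gas phase. In the conductor-like model the barrier comes out about the same in acetonitrile and in toluene: 0.3 kcal/mol apart. The charges are IAO charges. The labelled atoms are, as drawn, C2, N1 and S9 of the chain and C5 and C7 of the alkene; at them C2-C5 and S9-C7 form, C2-N1 drops to a double bond and C5-C7 drops to a single bond. Signs aside, the labelled atoms bear about as much charge at the transition state as at the reactant end of the path. Of every 100 steps computed alike whose labelled atoms bear about as much charge, signs aside, at the transition state, acetonitrile in the conductor-like model lowers the barrier in 48, leaves it about the same in 35 and raises it in 17: this step is one of the 48 with the lower barrier; in SMD acetonitrile lowers this step's barrier.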